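On seeing `N[CH:2]([NH2:9])[CH:7](N)[CH:8]=[O:6]`, the forecaster pictured a ring of six atoms, H9, N9, C2, C7, C8 and O6, around which everything would move in a single motion. Let us put that ring on the board ourselves. H9 sits on N9, N9 is bonded to C2, C2 to C7, C7 to the aldehyde carbon C8, and C8 carries O6. For the fragments `[H]/[N:9]=[CH:2]\N` and `N/[CH:7]=[CH:8]/[OH:6]` to come out, C2-C7 breaks, N9-H9 breaks and O6-H9 forms. Around them C2-N9 rises to a double bond, C7-C8 rises to a double bond, and C8-O6 drops to a single bond.

Now the reasoning behind the guesses. The forecaster reasoned that the second amino group on C2 would push its lone pair toward the growing imine, and it reasoned that this should weaken the carbon-carbon bond. It thought the amino group on C7 would steady the new carbon-carbon double bond. It held that a hydrogen on nitrogen should be handed over readily to a carbonyl oxygen. The forecaster argued that these helpers would ease the climb, but it expected a real cost for cutting a carbon-carbon bond and moving a hydrogen in the same step. For the geometry, the forecaster assumed a synchronous ring: the carbon-carbon bond would be stretched in proportion, and the hydrogen should lie roughly midway between nitrogen and oxygen. With breaking and forming pictured as equally advanced, the forecaster concluded that the saddle point would be central.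

So what does the calculation give? We start with the geometry of the saddle point, which shows O6-H9 at 1.43 Å and N9-H9 at 1.13 Å and C2-C7 at 2.52 Å at the transition state. For reference, the starting minimum has C2-C7 measuring 1.54 Å at the reactant end of the path and N9-H9 measuring 1.02 Å. A word on bookkeeping as we turn to the electrons: bond orders are Wiberg bond orders in the IAO basis and charges are IAO charges, at B3LYP-D3(BJ)/def2-SVP. On that footing C2-C7 has made 83% of its change in bond order at the transition state, whereas N9-H9 has made 34% of its change in bond order. For the new bond to oxygen, O6-H9 has made 32% of its change in bond order. The calculation assigns this ring a synchronicity of 0.66 at the transition state. So the guess of a synchronous ring does not hold: the breaking of C2-C7 is well ahead of the transfer of H9, which still lies nearer nitrogen than oxygen. As for the sequence, along the path C2-C7 changes before O6-H9, and along the path N9-H9 and O6-H9 change together. Still, the path runs in one stage.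

What does that do to the charges? At the saddle point the calculation gives O6 with a charge of -0.54 e at the transition state and C7 with a charge of -0.17 e. At the start it gives O6 with a charge of -0.39 e at the reactant end of the path and C7 with a charge of -0.06 e.

Now we need the energy, and a convention for it: what follows is electronic energy at M06-2X/def2-TZVP on geometries from B3LYP-D3(BJ)/def2-SVP in the gas phase wherever nothing else is named, with each barrier counted from the minimum at the reactant end of the path. The calculation gives a 31.5 kcal/mol barrier in electronic energy above the minimum at the reactant end of the path at M06-2X/def2-TZVP//B3LYP-D3(BJ)/def2-SVP in the gas phase. Across the whole step it gives a reaction energy of 13.2 kcal/mol in electronic energy between the minima at the two ends of the path at M06-2X/def2-TZVP//B3LYP-D3(BJ)/def2-SVP in the gas phase.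

We go through the guesses one at a time. On the climb: the blind forecast of 35.0 kcal/mol for the barrier in electronic energy above the minimum at the reactant end of the path at M06-2X/def2-TZVP//B3LYP-D3(BJ)/def2-SVP in the gas phase came out 3.5 kcal/mol too high. On the hydrogen's new partner: the blind forecast of 1.30 Å for O6-H9 at the transition state came out 0.13 Å too short, which counts as a hit. On the carbon-carbon distance: the forecast of 2.10 Å for C2-C7 came out 0.42 Å too short. On where the saddle point lies, we note that the three forming and breaking bonds have made 50% of their change in bond order on average, and the blind forecast that the transition state would be central holds: the saddle point is central.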